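What sits on the reacting atoms as drawn? The step is `CC(=O)OC[C@H]1[C@H](C)[C@@H:3]2[N:6]=[N:2][C@H:7]1[CH:4]=[N:1]2>>CC(=O)OC[C@H]1[C@H](C)[CH:3]=[N:1][CH:4]=[CH:7]1.[N:2]#[N:6]`. C3 and C7 are the two bridgehead carbons, each with one hydrogen, and they are spanned by N6 and N2, which share a double bond. C3 is also joined to N1 and to the ring carbon that carries the methyl group. C7 is also joined to C4 and to the ring carbon that carries the side chain with the ester group. C4 holds a hydrogen and a double bond to N1. Neither the methyl group nor the ester group stands directly on a reacting atom.

Which bonds have to change? Two bonds break: C7-N2 and N6-C3. In the drawing N2-N6 rises to a triple bond and leaves as dinitrogen. C3-N1 rises to a double bond, C7-C4 rises to a double bond and N1-C4 drops to a single bond. As drawn, from left to right, this step is a retro-Diels-Alder loss of dinitrogen from the bicyclic adduct of an azine and an alkene.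

From the structures one would expect both carbon-nitrogen bonds to stretch in one concerted event. The forecaster reasoned that the double bond between N1 and C4 should make the electron flow easy. The forecaster expected a barrier set by that concerted loss of dinitrogen. It also expected the reaction to run strongly downhill on the gain of the triple bond and the opening of the cage.

How high is the climb? That question needs a convention before it has an answer. Energies are given in electronic energy at ωB97M-V/def2-TZVP//B3LYP-D3(BJ)/def2-SVP in the gas phase, unless something else is named, and a barrier is counted from the reactant at its lowest located minimum. The calculation gives a barrier of 11.0 kcal/mol in electronic energy above the reactant at its lowest located minimum at ωB97M-V/def2-TZVP//B3LYP-D3(BJ)/def2-SVP in the gas phase. The blind forecast of 24.0 kcal/mol for the barrier in electronic energy above the reactant at its lowest located minimum at ωB97M-V/def2-TZVP//B3LYP-D3(BJ)/def2-SVP in the gas phase came out 13.0 kcal/mol too high.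

Is bare electronic energy the quantity to trust? Zero-point vibration is the first correction to ask about, and with it the climb comes to a barrier of 8.9 kcal/mol in electronic energy with zero-point energy above the reactant at its lowest located minimum at ωB97M-V/def2-TZVP//B3LYP-D3(BJ)/def2-SVP in the gas phase. The enthalpy of activation is the difference in enthalpy between the saddle point and the reactant, with zero-point and thermal vibrational energy counted in. For that quantity the calculation has a barrier of 9.2 kcal/mol in enthalpy above the reactant at its lowest located minimum at ωB97M-V/def2-TZVP//B3LYP-D3(BJ)/def2-SVP in the gas phase. Free energy comes next, with a barrier of 8.6 kcal/mol in free energy (harmonic, 1 atm) above the reactant at its lowest located minimum at ωB97M-V/def2-TZVP//B3LYP-D3(BJ)/def2-SVP in the gas phase. What does the handling of the low modes do? Their treatment after Grimme gives a barrier of 8.6 kcal/mol in free energy (low modes after Grimme, 1 atm) above the reactant at its lowest located minimum at ωB97M-V/def2-TZVP//B3LYP-D3(BJ)/def2-SVP in the gas phase. And the standard state? The harmonic treatment then gives a barrier of 8.6 kcal/mol in free energy (harmonic, 1 M) above the reactant at its lowest located minimum at ωB97M-V/def2-TZVP//B3LYP-D3(BJ)/def2-SVP in the gas phase, and the Grimme treatment gives a barrier of 8.6 kcal/mol in free energy (low modes after Grimme, 1 M) above the reactant at its lowest located minimum at ωB97M-V/def2-TZVP//B3LYP-D3(BJ)/def2-SVP in the gas phase.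

From where is the count made? The minimum at the reactant end of the path is a starting point of its own, and from it the calculation has a barrier of 11.0 kcal/mol in electronic energy above the minimum at the reactant end of the path at ωB97M-V/def2-TZVP//B3LYP-D3(BJ)/def2-SVP in the gas phase.

Where does the step lead? The two sides show a reaction energy in electronic energy between the separate, relaxed molecules of the two sides at ωB97M-V/def2-TZVP//B3LYP-D3(BJ)/def2-SVP in the gas phase that comes to -32.7 kcal/mol. The blind forecast of -46.0 kcal/mol for the reaction energy in electronic energy between the separate, relaxed molecules of the two sides at ωB97M-V/def2-TZVP//B3LYP-D3(BJ)/def2-SVP in the gas phase came out 13.3 kcal/mol too low. The path shows a reaction energy in electronic energy between the minima at the two ends of the path at ωB97M-V/def2-TZVP//B3LYP-D3(BJ)/def2-SVP in the gas phase that comes to -33.6 kcal/mol. The geometry method shows a reaction energy in electronic energy between the minima at the two ends of the path at B3LYP-D3(BJ)/def2-SVP in the gas phase that comes to -30.8 kcal/mol.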